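How high are the barrier and the reaction energy of the step `C[C@H:1]1[C:7](=O)[CH:3]=[C:8]1c1ccccn1>>C/[CH:1]=[C:8](\c1ccccn1)[CH:3]=[C:7]=O` at each of three levels of theory, all on one set of optimised structures?

One bond has to break: C7-C1, the ring bond between the carbonyl carbon and the carbon that bears the methyl group. No new bond forms. C7-C3 rises to a double bond, C8-C1 rises to a double bond, and C3-C8 drops to a single bond. The reactant has a four-membered ring of C1, C7, C3 and C8, with the carbonyl group on C7, the methyl group on C1 and a pyridine ring on C8. The product has no four-membered ring; its open chain carries the pyridine ring on C8 and ends in the ketene carbon C7.

As drawn, from left to right, this step is an electrocyclic ring opening of a cyclobutenone to a vinylketene.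

The saddle point and the minima on both sides were optimised at B3LYP-D3(BJ)/def2-SVP, and each other level is a single point on those structures. Two things are open. How high is the saddle point above the reactant at the level of the geometry, and how far does that number differ at the other two levels? The level here is B3LYP-D3(BJ)/def2-SVP in the gas phase and the kind of energy electronic energy, save where another is named; a barrier is measured from the reactant at its lowest located minimum.

The calculation assigns the step a 25.7 kcal/mol barrier above the reactant at its lowest located minimum, in electronic energy at B3LYP-D3(BJ)/def2-SVP in the gas phase. Across the step, it has a 1.1 kcal/mol reaction energy between the reactant and the product, each at its lowest located minimum, in electronic energy at B3LYP-D3(BJ)/def2-SVP in the gas phase.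

Next comes ωB97X-D/def2-SVP, which shares its basis set with the level of the geometry and uses another functional. What does this single point give on the same structures? It yields a 30.7 kcal/mol barrier above the reactant at its lowest located minimum, in electronic energy at ωB97X-D/def2-SVP//B3LYP-D3(BJ)/def2-SVP in the gas phase. Across the step, the same single points yield a 5.7 kcal/mol reaction energy between the reactant and the product, each at its lowest located minimum, in electronic energy at ωB97X-D/def2-SVP//B3LYP-D3(BJ)/def2-SVP in the gas phase. With B3LYP-D3(BJ)/def2-SVP as the reference, ωB97X-D/def2-SVP//B3LYP-D3(BJ)/def2-SVP gives a barrier, counted from the reactant at its lowest located minimum, that is 5.0 kcal/mol higher, in electronic energy in the gas phase.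

The third level, ωB97X-D/6-311+G(d,p), keeps that functional and takes another basis set. Here the saddle point stands at a 29.9 kcal/mol barrier above the reactant at its lowest located minimum, in electronic energy at ωB97X-D/6-311+G(d,p)//B3LYP-D3(BJ)/def2-SVP in the gas phase. For the two ends of the step, this calculation has a 4.4 kcal/mol reaction energy between the reactant and the product, each at its lowest located minimum, in electronic energy at ωB97X-D/6-311+G(d,p)//B3LYP-D3(BJ)/def2-SVP in the gas phase. With B3LYP-D3(BJ)/def2-SVP as the reference, ωB97X-D/6-311+G(d,p)//B3LYP-D3(BJ)/def2-SVP gives a barrier, counted from the reactant at its lowest located minimum, that is 4.2 kcal/mol higher, in electronic energy in the gas phase.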